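Question: for the reaction of `C[N-][N+]#CC(F)(F)F` with `C=C(C)N(C)C(C)=O`, which of the two possible ring closures has the lower barrier, and what tells the two transition states apart?

Answer. Start with the atoms as labelled. In `C[N-:3][N+:7]#[C:8]C(F)(F)F`, C8 carries a trifluoromethyl group and is triple-bonded to N7, which bears the formal positive charge. N3 bears the formal negative charge and a methyl group. In `CC(=O)N(C)[C:4](C)=[CH2:5]`, C4 carries a methyl group and an amide nitrogen, itself bearing a methyl and an acetyl group. C4 is double-bonded to C5, a methylene end with two hydrogens.

The chain N3, N7, C8 has two ends and the double bond has two carbons, and this gives a fork. On the path named substituted carbon at nitrogen, C8-C5 and N3-C4 form, giving `CC(=O)N(C)[C@:4]1(C)[CH2:5][C:8](C(F)(F)F)=[N:7][N:3]1C`. On the path named substituted carbon at carbon, C8-C4 and N3-C5 form, giving `CC(=O)N(C)[C@@:4]1(C)[CH2:5][N:3](C)[N:7]=[C:8]1C(F)(F)F`. Each product has a five-membered ring of N3, N7, C8, C4 and C5, and in each C4-C5 drops to a single bond and N7-C8 drops to a double bond. The nitrogen-path product has C4 between N3 and C5, with C8 next to C5. The carbon-path product has C4 between C8 and C5, with N3 next to C5. In both, C4 keeps its methyl group and its amide nitrogen.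

The forecaster reasoned that the trifluoromethyl group would make C8 strongly electrophilic. It reasoned that the lone pair of the amide nitrogen would push density toward C5 and leave C4 the electron-poor end. The forecaster argued that C5 should therefore bond to C8 and N3 to C4. It thought that a bond between substituted C4 and substituted C8 would be unfavourable as well. The forecaster expected that the substituted carbon at nitrogen path would have the lower barrier, and it guessed a figure for the gap between the two paths.

What follows is electronic energy at ωB97M-V/def2-TZVP on geometries from B3LYP-D3(BJ)/def2-SVP in the gas phase, with each barrier counted from the separated molecules, wherever nothing else is named. On the ordering of the two barriers, the blind forecast that the substituted carbon at nitrogen path would have the lower barrier holds: the barrier in electronic energy above the separated molecules at ωB97M-V/def2-TZVP//B3LYP-D3(BJ)/def2-SVP in the gas phase on the substituted carbon at carbon path, 10.7 kcal/mol, is higher than that on the substituted carbon at nitrogen path, 4.9 kcal/mol. The blind forecast of 4.0 kcal/mol for the gap by which the substituted carbon at nitrogen path would lie below the other, both barriers taken in electronic energy above the separated molecules at ωB97M-V/def2-TZVP//B3LYP-D3(BJ)/def2-SVP in the gas phase, came out 1.8 kcal/mol too small, which counts as a hit.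

The substituted carbon at nitrogen path is favoured over the substituted carbon at carbon path, of the paths computed, and the barrier in electronic energy above the separated molecules at ωB97M-V/def2-TZVP//B3LYP-D3(BJ)/def2-SVP in the gas phase of the substituted carbon at nitrogen path lies 5.8 kcal/mol below that of the substituted carbon at carbon path. The barrier in electronic energy above the separated molecules at B3LYP-D3(BJ)/def2-SVP in the gas phase on the substituted carbon at nitrogen path, -1.1 kcal/mol, is lower than that on the substituted carbon at carbon path, 5.9 kcal/mol. For the two products, the reaction energy in electronic energy between the separate, relaxed molecules of the two sides at ωB97M-V/def2-TZVP//B3LYP-D3(BJ)/def2-SVP in the gas phase on the substituted carbon at carbon path, -69.7 kcal/mol, is higher than that on the substituted carbon at nitrogen path, -72.8 kcal/mol.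

What tells the two transition states apart? The next question is how far the forming bonds have come at each of them. The bond orders are of Wiberg's kind, in the IAO basis and the charges are IAO charges, at B3LYP-D3(BJ)/def2-SVP. The transition state is early in both paths, and the mean share of their change in bond order that the two forming bonds have made at the transition state of the substituted carbon at carbon path, 26%, is larger than that at the transition state of the substituted carbon at nitrogen path, 18%.

Do the two forming bonds keep pace within each path? The synchronicity at the transition state of the substituted carbon at carbon path, 0.98, is larger than that at the transition state of the substituted carbon at nitrogen path, 0.61. At the transition state of the substituted carbon at carbon path, N3-C5 and C8-C4 are about equally far along.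

The charges on the two ends of the chain come next. At the nitrogen end, the charge on N3 at the transition state of the substituted carbon at nitrogen path, -0.20 e, is more negative than that at the transition state of the substituted carbon at carbon path, -0.16 e. At the carbon end, the charge on C8 at the transition state of the substituted carbon at nitrogen path, -0.10 e, is more negative than that at the transition state of the substituted carbon at carbon path, -0.04 e.

Does the charge on C8 at the transition state go along with the barrier?

In this pair the lower barrier in electronic energy above the separated molecules at ωB97M-V/def2-TZVP//B3LYP-D3(BJ)/def2-SVP in the gas phase goes with the more negative charge on C8 at the transition state.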